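Two bonds are at stake in `C[SiH2:1][CH2:9]/[CH:8]=[CH:2]/c1cccc([N+](=O)[O-])c1>>C[SiH2:1][C@H:2](c1cccc([N+](=O)[O-])c1)[CH:8]=[CH2:9]`: Si1-C2 forms and Si1-C9 breaks. As drawn, from left to right, this step is a 1,3-silyl shift of an allylsilane. Si1 carries a methyl group and two hydrogens, and it is bonded to the methylene carbon C9. C9 is joined to C8, C8 is doubly bonded to C2, and C2 bears a hydrogen and a phenyl ring with a nitro group in the meta position. In the product, C8-C2 has dropped to a single bond and C9-C8 has risen to a double bond.

The silyl group has to travel from one end of this three-carbon unit to the other. Does it let go of C9 before it takes hold of C2, or do the two events run in concert? And how does charge shift among the atoms involved?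

By bond order is meant the Wiberg bond order in the IAO basis, by charge the IAO charge, at B3LYP-D3(BJ)/def2-SVP. The optimised saddle point, with a single imaginary frequency of 288i cm-1, has lengths of 2.37 Å for Si1-C2 and 2.45 Å for Si1-C9 at the transition state. For comparison, the calculation places an Si1-C9 distance of 1.91 Å at the reactant end of the path and an Si1-C2 distance of 1.93 Å at the product end of the path. The saddle point itself has an Si1-C2 bond order of 0.24 at the transition state and an Si1-C9 bond order of 0.20.

How far has each bond come? Si1-C2 has covered 27% of the way to its product bond order, and Si1-C9 has covered 80% of the way to its product bond order. Along the path Si1-C9 changes before Si1-C2. The two forming and breaking bonds have made 53% of their change in bond order on average at the transition state, and this is a central transition state. In the calculation, the path has a single stage.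

Turning to the charges, Si1 has a charge of 0.81 e on Si1 at the reactant end of the path and then a charge of 0.89 e on Si1 at the transition state. The departing carbon has a charge of -0.51 e on C9 at the reactant end of the path and then a charge of -0.40 e on C9 at the transition state. The receiving carbon has a charge of -0.16 e on C2 at the reactant end of the path and then a charge of -0.27 e on C2 at the transition state.

How high is the climb, and where does the step end? Barriers are counted from the minimum at the reactant end of the path; unless something else is named they are given in electronic energy, in the gas phase, at M06-2X/def2-TZVP//B3LYP-D3(BJ)/def2-SVP. The calculation arrives at a barrier above the minimum at the reactant end of the path, in electronic energy at M06-2X/def2-TZVP//B3LYP-D3(BJ)/def2-SVP in the gas phase that comes to 43.6 kcal/mol. For the end of the step, it has a reaction energy between the minima at the two ends of the path, in electronic energy at M06-2X/def2-TZVP//B3LYP-D3(BJ)/def2-SVP in the gas phase that comes to 4.7 kcal/mol.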